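In `C/[C:3](O[CH:1]=O)=[CH:2]\N>>C[C@@:3]1([CH2:2]N)O[C:1]1=O` the bonds to be made are C2-H1 and C3-C1, and the bond to be broken is C1-H1. A carbon-carbon bond forms, a carbon-hydrogen bond forms, a carbon-hydrogen bond breaks and a carbon-carbon double bond becomes a single bond: this pattern the step shares with the other members of its class, steps that start from one molecule, all from a public data set, all recomputed alike. The sorting looks at the changing bonds and at which of them share an atom, at nothing beyond in the molecule; the members hold up to 9 non-hydrogen atoms. The reactant is a formate ester of an enol, a single open-chain molecule with a methyl group and an amino group on its carbon-carbon double bond. C1 is the formate carbon: it carries the carbonyl oxygen, the ester oxygen and H1. The ester oxygen links C1 to C3, the double-bond carbon that bears the methyl group. C2, the other end of that double bond, bears the amino group and one hydrogen. H1 passes from C1 to C2, C1 bonds to C3 in the same step, and C3-C2 drops to a single bond. At the saddle point the reacting atoms C1, H1, C2 and C3 form a ring of four atoms. The product holds a new three-membered ring of C3, the ester oxygen and C1, a lactone whose carbonyl carbon C1 now bears no hydrogen. C3, a stereocentre as drawn, now carries the methyl group and an aminomethyl group built on C2, which holds the former H1. The geometries come from B3LYP-D3(BJ)/def2-SVP; the barriers, electronic energies in the gas phase, count from the minimum at the reactant end of the path. -0.1 kcal/mol: by so much this step's barrier moves from B3LYP/def2-SVP, 82.8 kcal/mol, to B3LYP-D3(BJ)/def2-SVP, 82.7 kcal/mol. Of its class 53 steps are computed alike: for them that move has a median of +0.1 kcal/mol, and eight of ten lie between -0.6 kcal/mol and +0.7 kcal/mol: this step lies inside that span. A small median move, +0.1 kcal/mol: the allowance is what to mind; take the barrier at B3LYP/def2-SVP of a next step computed alike and add the median of its class; the barrier at B3LYP-D3(BJ)/def2-SVP should lie within 0.7 kcal/mol of that: the sum lay that near in eight of ten or more of the steps counted. Taken as it is, this step's barrier at B3LYP/def2-SVP misses the one at B3LYP-D3(BJ)/def2-SVP by 0.1 kcal/mol; adding the median gives 82.9 kcal/mol and leaves 0.2 kcal/mol: within the allowance; on this step the median added makes the miss larger, not smaller. This step belongs to the 53 steps counted.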